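We begin with what the forecaster could see and what it could not: it had the drawn structures and the bonds that change, and it had no number of the calculation. So we put on the board just what it had, `C[C:3](=[CH2:7])[C:1](F)=[CH2:8].Fc1ccc(C[CH:4]=[O:9])cc1>>C[C:3]1=[C:1](F)[CH2:8][O:9][C@@H:4](Cc2ccc(F)cc2)[CH2:7]1`, and we read it slowly before we ask about any height or distance.

The step drawn here, read from left to right, is a hetero-Diels-Alder reaction of a diene with a heterodienophile.

Partner A is `[CH2:7]=[C:3](C)[C:1](=[CH2:8])F`, which bears C1, C3, C7 and C8, and partner B is `[O:9]=[CH:4]Cc1ccc(F)cc1`, which bears C4 and O9.

Let us read the drawing atom by atom. C7 and C8 are the two methylene ends of the diene, C3 bears the methyl group and C1 bears the fluorine. C4 is the carbonyl carbon, double-bonded to O9, and it bears a benzyl group with a fluorine on its ring. C7-C4 and C8-O9 are the two new bonds, and in the product they close a ring of six atoms: C7, C3, C1, C8, O9 and C4. C3-C1 rises to a double bond. C7-C3 drops to a single bond, C1-C8 drops to a single bond and C4-O9 drops to a single bond. The path we follow on the board is the exo one.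

Now the forecaster's reasoning. The forecaster reasoned that an aldehyde with no acid and no electron-poor substituent to activate it would be a sluggish dienophile. The forecaster thought that the fluorine on C1 would give C8 some nucleophilic character. The forecaster argued that C8 would bond to oxygen as the less electrophilic end of the dienophile and that the electronic matching would be imperfect. It expected a purely thermal barrier that this diene would not strongly lower. It guessed a figure for that barrier. On the geometry, the forecaster thought that C7-C4 would be the better developed contact since C4 would be the electrophilic site and C7 would be unencumbered. The forecaster reasoned that C8-O9 would form more reluctantly and lag. It guessed a length for each of the two. Both bonds would still be extended and the diene only partly pyramidalized, and the forecaster concluded that the transition state would be central.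

With that on the board we turn to the calculation, and we take the geometry before any energy. The path runs in one stage.

The optimised transition state has C7-C4 at 1.98 Å at the transition state. The forecast of 2.10 Å for C7-C4 was 0.12 Å too long, which counts as a hit.

For the carbon-oxygen bond we find C8-O9 at 2.09 Å. The forecast of 2.35 Å for C8-O9 was 0.26 Å too long.

For scale, the finished ring has C7-C4 at 1.53 Å at the product end of the path and C8-O9 at 1.40 Å.

Lengths alone leave us with one more question, and for it we need another measure. Charges are IAO charges and bond orders are Wiberg bond orders in the IAO basis. How far have the bonds come? The two new bonds show C7-C4 with a bond order of 0.51 at the transition state and C8-O9 with a bond order of 0.33. Along the old diene backbone we read C3-C1 with a bond order of 1.33, C7-C3 with a bond order of 1.37 and C1-C8 with a bond order of 1.47. The carbonyl shows C4-O9 with a bond order of 1.43. C7-C4 stands at 51% of its change in bond order, and C8-O9 stands at 34% of its change in bond order. On average the two forming bonds stand at 42% of their change in bond order. The blind forecast that the transition state would be central holds: the transition state is central. At the transition state, C7-C4 is further along than C8-O9.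

Next we look at the charges, atom by atom, each beside its value at the start. On C8 we have a charge of -0.33 e on C8 at the reactant end of the path, then a charge of -0.17 e on C8 at the transition state. On O9 we have a charge of -0.38 e on O9 at the reactant end of the path, then a charge of -0.46 e on O9 at the transition state. On C4 we have a charge of 0.28 e on C4 at the reactant end of the path, then a charge of 0.16 e on C4 at the transition state. Counted by molecule, partner A has given up 0.23 e of charge at the transition state, and partner B has taken up 0.23 e of charge at the transition state.

The orbitals of the two molecules go on the board beside these charges. The gap from the HOMO of partner A to the LUMO of partner B at B3LYP-D3(BJ)/def2-SVP, 5.7 eV, and the gap from the HOMO of partner B to the LUMO of partner A at B3LYP-D3(BJ)/def2-SVP, 5.8 eV, are about the same.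

Now the energies, where unless something else is named, an energy here is an electronic energy at B3LYP-D3(BJ)/def2-SVP in the gas phase and a barrier is counted from the separated molecules. How high is the transition state? One answer is a barrier that comes to 25.6 kcal/mol in electronic energy above the separated molecules at M06-2X/6-311+G(d,p)//B3LYP-D3(BJ)/def2-SVP in the gas phase. A second is a barrier that comes to 22.9 kcal/mol in electronic energy above the separated molecules at ωB97X-D/def2-SVP//B3LYP-D3(BJ)/def2-SVP in the gas phase. A third is a barrier that comes to 27.2 kcal/mol in electronic energy above the separated molecules at ωB97X-D/def2-TZVP//B3LYP-D3(BJ)/def2-SVP in the gas phase. Then we split the climb between the two partners, and the 26.2 kcal/mol of electronic energy to distort partner A, the 16.7 kcal/mol of electronic energy to distort partner B and the electronic interaction energy of -23.1 kcal/mol between them add up to the barrier of 19.8 kcal/mol in electronic energy above the separated molecules at B3LYP-D3(BJ)/def2-SVP in the gas phase. The blind forecast of 24.0 kcal/mol for the barrier in electronic energy above the separated molecules at B3LYP-D3(BJ)/def2-SVP in the gas phase was 4.2 kcal/mol too high.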